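Which groups sit at the reacting atoms? The reaction as drawn is `CC[C:2](=[O:8])[C:9](C)(C)[B:4](OC)OC>>CC[C:2]([O:8][B:4](OC)OC)=[C:9](C)C`. On the left, C9 carries two methyl groups, the boron atom B4 and the carbonyl carbon C2, and it bears no hydrogen. C2 carries an ethyl group and is doubly bonded to O8, which has no other partner. B4 carries two methoxy groups and has three neighbours in all.

The step drawn here, read from left to right, is a 1,3-shift of boron from carbon to oxygen in an alpha-boryl ketone.

Which atoms take part? B4, C9, C2 and O8 make an open chain in the drawing, with boron at one end and the carbonyl oxygen at the other. The step has one reactant and one product, of the same formula.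

Which bonds change? B4-C9 breaks and B4-O8 forms. C2-O8 drops to a single bond, and C9-C2 rises to a double bond.

What do the reacting atoms bear in `CC[C:2]([O:8][B:4](OC)OC)=[C:9](C)C`? O8 now stands between C2 and B4, and C9 now bears its two methyl groups and no boron.

Counted from the reactant at its lowest located minimum: electronic energies, gas phase, geometries from B3LYP-D3(BJ)/def2-SVP throughout.

From B3LYP/def2-SVP to B3LYP-D3(BJ)/def2-SVP this step's barrier goes from 25.3 kcal/mol to 26.5 kcal/mol: by +1.2 kcal/mol.

In its class, 65 steps computed alike, the same change comes to +0.9 kcal/mol in the median and to between +0.1 kcal/mol and +1.4 kcal/mol in eight of ten: this step lies inside that span.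

For a next step of this class computed alike, add the class's median to its barrier at B3LYP/def2-SVP and allow 0.8 kcal/mol either way for the barrier at B3LYP-D3(BJ)/def2-SVP: the sum lay that near in eight of ten or more of the steps counted.

Taken as it is, this step's barrier at B3LYP/def2-SVP misses the one at B3LYP-D3(BJ)/def2-SVP by 1.2 kcal/mol; adding the median gives 26.2 kcal/mol and leaves 0.3 kcal/mol: within the allowance.

This step does not belong to the 65 steps counted.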